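A: Look at the reactant, `FC(F)(F)O[C:9]([S:8][CH2:3][CH:4]=[CH2:1])=[CH2:6]`. C9 carries three things: the trifluoromethoxy group through its oxygen, the terminal methylene C6 by a double bond, and the sulfur S8. On the other side of S8 hangs an allyl group, with C3 next to sulfur, then C4, then the terminal methylene C1.

B: And the product?

A: `FC(F)(F)O[C:9](=[S:8])[CH2:6][CH2:1][CH:4]=[CH2:3]`. The allyl group has turned round. C1 is now bonded to C6, and C3 has become the terminal methylene. The trifluoromethoxy group stays on C9 and takes no part.

B: Then name the bonds for me.

A: C6-C1 forms and S8-C3 breaks. Around them, C9-S8 rises to a double bond and C3-C4 rises to a double bond. C6-C9 drops to a single bond and C4-C1 drops to a single bond.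

B: Six atoms, then, in one step. What shape does the calculation find at the saddle point?

A: The reacting atoms C1, C4, C3, S8, C9 and C6 form a ring of six atoms at the saddle point, and the shape is a boat. The geometries come from B3LYP-D3(BJ)/def2-SVP in the gas phase.

B: A barrier in a paper is a barrier at some level. What is your convention, before any energy comes up?

A: Throughout, barriers are counted from the reactant at its lowest located minimum; unless something else is named they are given in electronic energy, in the gas phase, at B3LYP-D3(BJ)/def2-SVP.

B: Good. How far does the number differ when other levels are applied as single points on those optimised structures? Which way does each shift go, and by how much? Give me the shifts before the barriers, one level after another.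

A: For the other hybrid with the triple-zeta basis set, in electronic energy in the gas phase, the change from B3LYP-D3(BJ)/def2-SVP to PBE0-D3(BJ)/def2-TZVP//B3LYP-D3(BJ)/def2-SVP raises the barrier, counted from the reactant at its lowest located minimum, by 2.6 kcal/mol.

B: And the range-separated one, with the basis set of the geometry?

A: There, in electronic energy in the gas phase, the change from B3LYP-D3(BJ)/def2-SVP to ωB97X-D/def2-SVP//B3LYP-D3(BJ)/def2-SVP raises the barrier, counted from the reactant at its lowest located minimum, by 6.5 kcal/mol.

B: Then the same with the triple-zeta basis set.

A: In that case, in electronic energy in the gas phase, the change from B3LYP-D3(BJ)/def2-SVP to ωB97X-D/def2-TZVP//B3LYP-D3(BJ)/def2-SVP raises the barrier, counted from the reactant at its lowest located minimum, by 7.2 kcal/mol.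

B: I take those as statements about this one saddle point and nothing beyond it. How high are the barriers themselves, in the same order?

A: For this rearrangement, with the saddle point and the minima on both sides kept as optimised at B3LYP-D3(BJ)/def2-SVP, the barrier in electronic energy above the reactant at its lowest located minimum in the gas phase comes to 21.7 kcal/mol at B3LYP-D3(BJ)/def2-SVP, 24.3 kcal/mol at PBE0-D3(BJ)/def2-TZVP, 28.2 kcal/mol at ωB97X-D/def2-SVP and 28.9 kcal/mol at ωB97X-D/def2-TZVP.

B: What about the two sides of the step? Where does the product stand against the reactant?

A: At the geometry's own level the computation yields a reaction energy in electronic energy between the separate, relaxed molecules of the two sides at B3LYP-D3(BJ)/def2-SVP in the gas phase that comes to -11.5 kcal/mol. The next level has a reaction energy in electronic energy between the separate, relaxed molecules of the two sides at PBE0-D3(BJ)/def2-TZVP//B3LYP-D3(BJ)/def2-SVP in the gas phase that comes to -9.9 kcal/mol.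

B: And the remaining two?

A: One single point returns a reaction energy in electronic energy between the separate, relaxed molecules of the two sides at ωB97X-D/def2-SVP//B3LYP-D3(BJ)/def2-SVP in the gas phase that comes to -13.1 kcal/mol. The other comes out with a reaction energy in electronic energy between the separate, relaxed molecules of the two sides at ωB97X-D/def2-TZVP//B3LYP-D3(BJ)/def2-SVP in the gas phase that comes to -10.4 kcal/mol.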